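Which bonds change, and what stands on each reacting atom, when `N#CC[C:8]1=[CH:6][C@H:2](c2ccccc2)[O:3][C:9](=O)[CH2:1]1>>N#CC[C:8](/[CH:6]=[CH:2]\c1ccccc1)=[CH2:1].O=[C:9]=[O:3]` is read from left to right?

The step drawn here, read from left to right, is a retro-hetero-Diels-Alder loss of carbon dioxide from a 3,6-dihydro-2-pyranone to a diene.

Two bonds break, C1-C9 and C2-O3. C1-C8, C6-C2 and O3-C9 each rise to a double bond, and C8-C6 drops to a single bond. Every one of these six bonds lies in the ring of the reactant. That reactant is a six-membered ring of five carbons and one oxygen. Its members, in ring order, are C8, C6, C2, O3, C9 and C1. C8 and C6 share the ring's one double bond; C8 carries a cyanomethyl group, and C6 carries one hydrogen. C2 is a stereocentre with a phenyl group and one hydrogen, and it is joined to O3. O3 and C9 belong to the ester group of the ring: C9 is the carbonyl carbon, with its second oxygen outside the ring. C1 is a methylene that links C9 to C8.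

The two breaks cut the ring into two fragments. One is carbon dioxide, in which C9 bears O3 and the carbonyl oxygen, each by a double bond. The other is the open-chain diene, a chain of C1, C8, C6 and C2 with new double bonds at both ends: C1 is now a methylene end, C8 bears the cyanomethyl group, and C2 bears the phenyl group and one hydrogen, with the phenyl drawn cis to C8 across C6-C2.

Both barriers count from the reactant at its lowest located minimum, at B3LYP-D3(BJ)/def2-SVP in the gas phase, with geometries and harmonic frequencies of that level; in this class one molecule passes through the saddle point. Zero-point energy is what a molecule's vibrations keep at absolute zero; a barrier takes in its change from starting point to saddle point. 37.6 kcal/mol in electronic energy, 34.8 kcal/mol with zero-point energy: a correction of -2.8 kcal/mol. 491 reactions counted for the class: a median correction of -2.5 kcal/mol, four in five between -2.8 kcal/mol and -2.1 kcal/mol. For a further reaction of the class: its electronic barrier less 2.5 kcal/mol, margin 0.4 kcal/mol: enough in at least four of five counted reactions. Here: 37.6 kcal/mol less 2.5 kcal/mol leaves 35.1 kcal/mol, against 34.8 kcal/mol computed: 0.3 kcal/mol apart, inside the margin. On the same geometries the more reliable ωB97M-V/def2-TZVP gives this step an electronic barrier of 45.4 kcal/mol.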